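`CO[c:4]1[cH:8][cH:5]c(=O)o[cH:2]1.C[C:1]#[CH:9]`

I read the groups off the drawing first. C4 carries a methoxy group. C2 is bonded to the ring oxygen. C5 sits next to the lactone carbonyl carbon. C1 carries a methyl group. C9 carries only a hydrogen. Here is the step as drawn: `CO[c:4]1[cH:8][cH:5]c(=O)o[cH:2]1.C[C:1]#[CH:9]>>CO[C:4]1=[CH:8][C@@H:5]2C(=O)O[C@H:2]1[C:1](C)=[CH:9]2`. The step drawn here, read from left to right, is a Diels-Alder reaction of a 2-pyrone with an alkyne. The pyrone ring has six atoms. I count two new bonds: C5-C9 forms and C2-C1 forms. I see nothing marked as breaking. The ring oxygen and the carbonyl carbon stay in place and link C2 to C5 in the drawn product. C4 and C8 share a double bond there, C1-C9 drops from a triple to a double bond, and C2-C4 and C5-C8 end as single bonds.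

What should happen? The forecaster reasoned that the methoxy group would push electron density into the diene. It expected the lactone carbonyl to pull that density back. The forecaster judged the alkyne a weak partner and expected no strongly matched pairing. A demanding barrier should come of that mismatch. The forecaster reasoned that the bare terminal C9 would be the end most willing to begin bonding. It thought the methyl group on C1 would make that end the slower one. The forecaster concluded that C5-C9 would change before C2-C1. The passage should still run in one stage with no intermediate. It reasoned that a weak alkyne and a demanding barrier would leave both forming bonds partly developed. The forecaster concluded that the transition state would be central.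

Now I follow the path. Unless something else is named, an energy here is an electronic energy at B3LYP-D3(BJ)/def2-SVP in the gas phase, and a barrier is counted from the complex of the two partners. Bond orders are Wiberg bond orders in the IAO basis. I watch C5-C9 and C2-C1 on the way up. 25% into the stretch of the path in which the bonds change, the electronic energy at B3LYP-D3(BJ)/def2-SVP in the gas phase stands at 20.4 kcal/mol above the complex of the two partners; C5-C9 is 2.44 Å long (bond order 0.16), C2-C1 is 2.36 Å long (0.18). Where does the transition state lie? The transition state lies at 38% of the stretch of the path in which the bonds change. On the position of that saddle point, the blind forecast that the transition state would be central does not hold: the two forming bonds have made 32% of their change in bond order at the transition state, on average: by that measure (under 40% early, over 60% late) it is early; where it lies on the way, in per cent of the stretch, is another measure. How high is the climb? The calculation gives a barrier in electronic energy above the complex of the two partners at ωB97M-V/def2-TZVP//B3LYP-D3(BJ)/def2-SVP in the gas phase that comes to 24.6 kcal/mol. Beside it stands a barrier in electronic energy above the complex of the two partners at B3LYP-D3(BJ)/def2-SVP in the gas phase that comes to 22.7 kcal/mol. The blind forecast of 27.0 kcal/mol for the barrier in electronic energy above the complex of the two partners at B3LYP-D3(BJ)/def2-SVP in the gas phase lies 4.3 kcal/mol over the calculated value. As to the sequence, the blind forecast that C5-C9 would change before C2-C1 along the path has the numbers leaning against it: they put C2-C1 ahead, though not by enough on every measure for a firm call. Now I check C5-C9 and C2-C1 once more. 51% into the stretch of the path in which the bonds change, the electronic energy at B3LYP-D3(BJ)/def2-SVP in the gas phase stands at 19.7 kcal/mol above the complex of the two partners; C5-C9 is 2.19 Å long (bond order 0.47), C2-C1 is 2.05 Å long (0.53). The point at 51% of that stretch is not the path's end: its energy stands 57.7 kcal/mol above the minimum at the product end of the path. The whole step carries a -38.0 kcal/mol reaction energy in electronic energy between the minima at the two ends of the path at B3LYP-D3(BJ)/def2-SVP in the gas phase. How many stages did the bonds need? The blind forecast that the path would run in one stage holds: along the path the bonds change in one stage.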